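For the step `CCC/[C:1](C)=[S+:9]/[O-:2].C[C:5]#[C:7]c1ncco1>>CCC[C@:1]1(C)[S:9][O:2][C:5](C)=[C:7]1c1ncco1`, which bonds change, and how does its barrier stand among those of its class? The bonds to be made are C1-C7 and O2-C5; C1-S9 drops to a single bond, and C7-C5 drops from a triple to a double bond.

As drawn, from left to right, this step is a 1,3-dipolar cycloaddition of a sulfine (a thiocarbonyl oxide) to an alkyne. This sulfine has two forms, and this step starts from the one with the larger group on carbon across from the oxygen; its barrier and reaction energy count from that form alone.

The sulfine `CCC/[C:1](C)=[S+:9]/[O-:2]` carries a methyl group and a propyl group at C1. C1 is doubly bonded to S9, which bears the formal positive charge and is singly bonded to O2, which bears the formal negative charge. The alkyne `C[C:5]#[C:7]c1ncco1` is internal: C5 bears a methyl group, and C7 bears an oxazole ring, attached through the ring carbon that stands between the ring's nitrogen and oxygen. The new bond C1-C7 joins the sulfine carbon to the alkyne carbon bearing the oxazole ring, and the new bond O2-C5 joins the sulfine oxygen to the alkyne carbon bearing the methyl group. The product `CCC[C@:1]1(C)[S:9][O:2][C:5](C)=[C:7]1c1ncco1` is an uncharged molecule with a new five-membered ring of C1, S9, O2, C5 and C7; C1, bonded to the methyl group, the propyl group, S9 and C7, is a stereocentre as drawn.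

Barriers from the complex of the two partners, in electronic energy, in the gas phase, on geometries optimised at B3LYP-D3(BJ)/def2-SVP. 21.8 kcal/mol at B3LYP-D3(BJ)/def2-SVP, 27.1 kcal/mol at B3LYP-D3(BJ)/def2-TZVP: this step's barrier moves by +5.3 kcal/mol between the two. For that change the class's median is +4.8 kcal/mol over 50 steps computed alike; eight of ten lie between +3.8 kcal/mol and +5.7 kcal/mol; this step lies inside that span. What carries over to a next step computed alike is the barrier at B3LYP-D3(BJ)/def2-SVP plus the class's median, with an allowance of 1.0 kcal/mol, as an estimate of the barrier at B3LYP-D3(BJ)/def2-TZVP: it held in eight of ten or more of these steps. Taken as it is, this step's barrier at B3LYP-D3(BJ)/def2-SVP misses the one at B3LYP-D3(BJ)/def2-TZVP by 5.3 kcal/mol; with the median added the sum reads 26.6 kcal/mol and misses by 0.5 kcal/mol: within the allowance. The 50 steps counted include this step.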